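What happens in this reaction, bond by bond, and how far does its barrier depend on the kind of calculation?

Let us begin with the drawing and read off what sits on each reacting atom: `O=[c:9]1[o:3][c:8](-c2ccc(-c3cccc(Cl)c3)s2)[n:6][s:2]1>>O=[C:9]=[O:3].Clc1cccc(-c2ccc([C:8]#[N+:6][S-:2])s2)c1`. The step drawn here, read from left to right, is a loss of carbon dioxide from a 1,3,4-oxathiazol-2-one to a nitrile sulfide.

C8 carries the only substituent on the ring, a thiophene ring joined through a carbon next to its sulfur. The other carbon next to that sulfur bears a phenyl ring, and this phenyl ring has a chlorine meta to the link. C9 carries an exocyclic oxygen as a carbonyl group, and its neighbours in the ring are O3 and S2. N6 and S2 bear nothing beyond their ring bonds. The thiophene sulfur has no label, and none of its bonds changes.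

Now trace the ring. It has five atoms, running from S2 to C9, O3, C8 and N6, and back to S2. O3 bridges C8 and C9, while S2 is bonded to N6 and C9.

Two bonds of this ring break: C8-O3 and S2-C9. These two breaks release C9 and O3 as one unit, with the carbonyl oxygen still on C9. C9-O3 rises to a double bond, and C9 now bears two double bonds to oxygen in carbon dioxide. The other product is an open chain of C8, N6 and S2. C8-N6 is drawn there as a triple bond, N6 bears a formal positive charge, and S2 is a terminal atom with a formal negative charge. C8 keeps its thiophene ring.

Electronic energies in the gas phase, barriers from the reactant at its lowest located minimum; both levels on geometries from B3LYP-D3(BJ)/def2-SVP. At B3LYP-D3(BJ)/def2-SVP this step's barrier is 34.0 kcal/mol, at ωB97M-V/def2-TZVP 42.3 kcal/mol: a move by +8.3 kcal/mol. In its class, 97 steps computed alike, the same change comes to +7.5 kcal/mol in the median and to between +6.5 kcal/mol and +8.0 kcal/mol in eight of ten: this step lies over the upper end of that span. What to allow for on a next step of this class computed alike: 1.0 kcal/mol around the barrier at B3LYP-D3(BJ)/def2-SVP with the class's median added, as in eight of ten or more of these steps. This step's own sum, 41.5 kcal/mol, misses its barrier at ωB97M-V/def2-TZVP by 0.8 kcal/mol: within the allowance.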